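At the reactant end of the path stand the two molecules on the left of `[CH:1]#[N+:4][NH-:9].c1coc([CH:7]=[O:5])n1>>c1coc([C@@H:7]2[NH:9][N:4]=[CH:1][O:5]2)n1`. In `[CH:1]#[N+:4][NH-:9]`, C1 carries one hydrogen and is drawn with a triple bond to N4, which bears the positive formal charge; N9, joined to N4 by a single bond, bears the negative formal charge and one hydrogen. In `[O:5]=[CH:7]c1ncco1`, C7 carries one hydrogen, stands on an oxazole ring and is drawn with a double bond to O5.

On the right of the arrow, C1-O5 is a new bond and N9-C7 is a new bond, and C7, N9, N4, C1 and O5 make up a ring of five atoms. O5-C7 drops to a single bond. C1-N4 is drawn as a double bond on this side, and N4 and N9 bear no formal charge here. C1, C7 and N9 each keep their hydrogen, and the oxazole ring stays on C7.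

As drawn, from left to right, this step is a 1,3-dipolar cycloaddition of a nitrile imine to a carbonyl group.

Each new bond joins one end of the three-atom chain to one atom of the carbonyl group: C1 meets O5, and N9 meets C7. Two conventions are needed to follow these atoms. Here energies are given in electronic energy at B3LYP-D3(BJ)/def2-SVP in the gas phase, unless something else is named, and a barrier is counted from the complex of the two partners. Likewise, the bond orders are of Wiberg's kind, in the IAO basis.

Look at the pairs C1 and O5, N9 and C7. 2% into the stretch of the path in which the bonds change, the electronic energy at B3LYP-D3(BJ)/def2-SVP in the gas phase stands at 6.6 kcal/mol above the complex of the two partners; C1-O5 is 2.58 Å long (bond order 0.04), N9-C7 is 2.53 Å long (0.08).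

Where does the transition state lie? The transition state comes at 43% of the stretch of the path in which the bonds change. The calculation places this saddle point at a barrier of 13.1 kcal/mol in electronic energy above the complex of the two partners at B3LYP-D3(BJ)/def2-SVP in the gas phase. Right beside it stands a barrier of 11.4 kcal/mol in electronic energy above the complex of the two partners at ωB97M-V/def2-TZVP//B3LYP-D3(BJ)/def2-SVP in the gas phase.

How far have the bond changes come at this saddle point? Judged by how far the bond changes have come at the transition state, 28% on average (under 40% early, over 60% late), the transition state is early; the per cent of the stretch says where it lies on the way, which is another measure.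

Do N9-C7 and C1-O5 change one after the other, or in the same stretch of the path? Along the path N9-C7 and C1-O5 change together.

Where on the stretch does each of these two bonds reach the midpoint of its change? N9-C7 is half changed at 58% of the stretch of the path in which the bonds change, and C1-O5 is half changed at 61% of that stretch.

Now look once more at C1 and O5, N9 and C7. 100% into the stretch of the path in which the bonds change, the electronic energy at B3LYP-D3(BJ)/def2-SVP in the gas phase stands at 34.8 kcal/mol below the complex of the two partners; C1-O5 is 1.40 Å long (bond order 1.00), N9-C7 is 1.58 Å long (0.91). The point at 100% of that stretch is not the path's end: its energy stands 3.9 kcal/mol above the minimum at the product end of the path. The step has a reaction energy in electronic energy between the minima at the two ends of the path at B3LYP-D3(BJ)/def2-SVP in the gas phase that comes to -38.7 kcal/mol. On the same geometries the more reliable ωB97M-V/def2-TZVP gives this step a reaction energy of -49.3 kcal/mol.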